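The reactant `[H]/N=[C:7]([C:1](N)=O)\[C:9](N)=[CH:3]/C` carries its primary amide carbon C1 on the imine carbon C7. C7 is joined in turn to C9, which bears an amino group and is drawn with a double bond to C3, the carbon that holds the methyl group. In the product `C[CH:3]([C:1](N)=O)[C:9](N)=[C:7]=N` the amide carbon sits on C3. Reading one drawing against the other, C1-C3 forms and C1-C7 breaks. C9-C3 drops to a single bond, and C7-C9 rises to a double bond, so that C7 ends up doubly bonded both to C9 and to its nitrogen. The amide group thus moves from one end of the three-carbon chain C7, C9, C3 to the other end, and the reacting atoms C1, C7, C9 and C3 form a ring of four atoms at the transition state. Nothing leaves the molecule and nothing joins it.

How high is the barrier of such a shift, and what can be said about it before the case itself is treated? A collection of related reactions offers a starting value. The members of the class share this much: C1-C3 forms, C1-C7 breaks, and C7-C9 and C9-C3 change their bond order, from one reactant molecule, in the RGD1 data set, computed anew at B3LYP-D3(BJ)/def2-SVP. Nothing else is shared by rule. The numbers of the class are counted over 55 of the reactions of this class from the RGD1 data set that we have computed anew, each with a path of our own that joins its two ends. Before the energies, the convention: energies are given in electronic energy at ωB97M-V/def2-TZVP//B3LYP-D3(BJ)/def2-SVP in the gas phase, unless something else is named, and a barrier is counted from the minimum at the reactant end of the path. The collection yields a median barrier of the class of 66.0 kcal/mol in electronic energy above the minimum at the reactant end of the path. Its upper region is marked by a 90th-percentile barrier of the class of 89.3 kcal/mol.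

What does this give for the present molecule? As the comparison with the calculation reveals, the class card's estimate of 65.7 kcal/mol for the barrier in electronic energy above the minimum at the reactant end of the path at ωB97M-V/def2-TZVP//B3LYP-D3(BJ)/def2-SVP in the gas phase, made without this reaction, came out 16.8 kcal/mol too low. How reliable is a value of this sort across the collection? The test by omission gives a mean absolute error of 13.1 kcal/mol for the card's own estimate of the barrier in electronic energy (the median of the other members), each member left out in turn.

The treatment of the reaction itself finds a barrier of 82.5 kcal/mol in electronic energy above the minimum at the reactant end of the path at ωB97M-V/def2-TZVP//B3LYP-D3(BJ)/def2-SVP in the gas phase. From reactant to product there is a reaction energy of 15.0 kcal/mol in electronic energy between the minima at the two ends of the path at ωB97M-V/def2-TZVP//B3LYP-D3(BJ)/def2-SVP in the gas phase.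

The remaining question is where the migrating carbon C1 stands between its two partners at the saddle point. For the new bond the collection has a median C1-C3 length of 1.96 Å at the transition states of the class. For the old bond it has a median C1-C7 length of 1.94 Å, bracketed by a 10th-percentile C1-C7 length of 1.76 Å and a 90th-percentile C1-C7 length of 2.33 Å. Carried over to this molecule, the class card's estimate of 1.98 Å for C1-C3 at the transition state, made without this reaction, came out 0.18 Å too long. Likewise, the class card's estimate of 1.96 Å for C1-C7 at the transition state, made without this reaction, came out 0.15 Å too long. In the optimised saddle point itself, C1-C3 at the transition state, 1.80 Å, and C1-C7, 1.81 Å, are about the same. Lengths say nothing directly about how much bonding each contact carries, and for that question by bond order is meant the Wiberg bond order in the IAO basis, at B3LYP-D3(BJ)/def2-SVP. Which of the two bonds has come further by this measure? By it, at the transition state, C1-C3 is further along than C1-C7. As for the place of this structure along the path, the saddle point is central.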